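In `COC(=O)[c:8]1c(=O)o[cH:7][cH:3][cH:1]1.C=CC[CH:5]=[CH2:6]>>C=CC[C@@H:5]1[C@@:8]2(C(=O)OC)C(=O)O[C@H:7]([CH:3]=[CH:1]2)[CH2:6]1`, the pyrone ring carries a methyl ester group on C8, and C8 stands between C1 and the lactone carbonyl carbon. C7, at the other end of the diene unit, is bonded to the ring oxygen and bears one hydrogen; C1 and C3 also bear one hydrogen each. The partner is a five-carbon chain with a terminal alkene at each end and one methylene group between them. Of its two equivalent alkenes, the labelled one is C5-C6: C5 bears one hydrogen and an allyl group, and C6 is a methylene end with two hydrogens. The step drawn here, read from left to right, is a Diels-Alder reaction of a 2-pyrone with an alkene. The pyrone supplies the four diene carbons C8, C1, C3 and C7, drawn with double bonds at C8-C1 and C3-C7, and the alkene supplies C5 and C6. Two bonds form: C8-C5 joins the ester-bearing carbon to the allyl-bearing carbon, and C7-C6 joins the oxygen-bearing carbon to the methylene end. C8-C1, C3-C7 and C5-C6 each drop to a single bond, and C1-C3 rises to a double bond. The product contains a new six-membered carbocycle, with C8 and C7 as bridgeheads linked by three two-atom bridges: the alkene C1-C3, the saturated C5-C6, and the lactone unit of carbonyl carbon and ring oxygen. C8 is now a quaternary carbon bearing the ester group, and C5 bears the allyl group, whose own alkene is unchanged.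

Electronic energies in the gas phase, barriers from the separated molecules; both levels on geometries from B3LYP-D3(BJ)/def2-SVP. 26.4 kcal/mol at B3LYP/def2-SVP, 12.6 kcal/mol at B3LYP-D3(BJ)/def2-SVP: this step's barrier moves by -13.8 kcal/mol between the two. In its class, 36 steps computed alike, the same change comes to -12.5 kcal/mol in the median and to between -13.9 kcal/mol and -11.0 kcal/mol in eight of ten: this step lies inside that span. For a next step of this class computed alike: add the class's median to the barrier at B3LYP/def2-SVP and allow for 1.5 kcal/mol: in eight of ten or more of these steps the sum lay that near the barrier at B3LYP-D3(BJ)/def2-SVP. For this step too the sum came within the allowance: 13.9 kcal/mol, 1.3 kcal/mol from its barrier at B3LYP-D3(BJ)/def2-SVP; without the median added the miss is 13.8 kcal/mol; this step is itself among the 36 steps counted.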